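I begin with what the forecaster had. It could see the structures and which bonds change. It could see no number of the calculation. I write the step down as it saw it: `[CH:3]#[N+:8][CH2-:6].FC(F)[C:9]1=[CH:2]CCC1>>FC(F)[C@:9]12CCC[C@H:2]1[CH2:6][N:8]=[CH:3]2`. As drawn, from left to right, this step is a 1,3-dipolar cycloaddition of a nitrile ylide to an alkene. Partner A is `[CH:3]#[N+:8][CH2-:6]`, which bears C3, C6 and N8, and partner B is `FC(F)[C:9]1=[CH:2]CCC1`, which bears C2 and C9.

I read the drawing first. In partner A, C3 carries one hydrogen and is triply bound to N8. N8 bears a formal plus charge. C6 is a methylene carbon with a formal minus charge. In partner B, C9 and C2 share the ring double bond. C9 carries the difluoromethyl group and two ring bonds, and C2 carries one hydrogen. C3-C9 forms. C6-C2 forms. C9-C2 drops to a single bond. C3-N8 drops to a double bond. The product has two fused five-membered rings.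

Now the forecaster's reasoning, step by step. The forecaster reasoned that partner A was among the most reactive dipoles. It expected this to pull the barrier down. It reasoned that the difluoromethyl group would draw electron density out of the alkene and speed the attack. The forecaster argued that the substituents on C9 would hinder the approach of C3. It concluded that these opposing effects would balance at a single figure for the barrier.

Then the bonds. The forecaster thought the accepting orbital of partner B would be concentrated on C2. It pictured C6 as the nucleophilic end of partner A, probably mistakenly, since in a simple nitrile ylide that end is usually the nitrile carbon, here C3. It reasoned from its picture that C6 would pair readily with C2. C6-C2 should then be the shorter contact, and C3-C9 should be the longer one.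

Then the shape. The forecaster judged the step to be strongly exothermic. It concluded that the transition state should be early, with long forming bonds.

I turn to the calculation and take the energy first. Energies are given in electronic energy at ωB97M-V/def2-TZVP//B3LYP-D3(BJ)/def2-SVP in the gas phase and a barrier is counted from the separated molecules, unless something else is named. Over the whole step I get a reaction energy of -77.8 kcal/mol in electronic energy between the separate, relaxed molecules of the two sides at ωB97M-V/def2-TZVP//B3LYP-D3(BJ)/def2-SVP in the gas phase.

How high is the climb? With the saddle point and the minima on both sides kept as optimised at B3LYP-D3(BJ)/def2-SVP, the barrier in electronic energy above the separated molecules in the gas phase comes to 3.4 kcal/mol at B3LYP-D3(BJ)/def2-SVP, 4.7 kcal/mol at M06-2X/6-311+G(d,p), 6.7 kcal/mol at M06-2X/def2-TZVP, 8.4 kcal/mol at ωB97X-D/def2-TZVP and 6.7 kcal/mol at ωB97M-V/def2-TZVP. The blind forecast of 9.0 kcal/mol for the barrier in electronic energy above the separated molecules at ωB97M-V/def2-TZVP//B3LYP-D3(BJ)/def2-SVP in the gas phase came out 2.3 kcal/mol too high.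

I move to the saddle point and take one contact at a time. The optimised structure has a C3-C9 distance of 2.43 Å at the transition state. The forecast of 2.50 Å for C3-C9 came out 0.07 Å too long, which counts as a hit. The second contact comes in as a C6-C2 distance of 2.50 Å. The forecast of 2.20 Å for C6-C2 came out 0.30 Å too short. The guess that C6-C2 would be the shorter contact did not hold. Then come a C3-C9 distance of 1.52 Å at the product end of the path and a C6-C2 distance of 1.56 Å.

What does it cost to reach that shape? The electronic distortion energy of partner A at B3LYP-D3(BJ)/def2-SVP in the gas phase, 10.2 kcal/mol, is larger than that of partner B, 5.6 kcal/mol. Against that stands an electronic interaction energy of -12.5 kcal/mol between the two distorted partners at the transition state at B3LYP-D3(BJ)/def2-SVP in the gas phase.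

By bond order is meant the Wiberg bond order in the IAO basis, by charge the IAO charge, at B3LYP-D3(BJ)/def2-SVP. Which partner gives up charge? I check the orbitals: the gap from the HOMO of partner A to the LUMO of partner B at B3LYP-D3(BJ)/def2-SVP, 5.6 eV, is smaller than the gap from the HOMO of partner B to the LUMO of partner A at B3LYP-D3(BJ)/def2-SVP, 6.6 eV. Partner A has given up 0.10 e of charge at the transition state, and partner B has taken up 0.10 e of charge at the transition state.

One question remains: how far have the bonds come? The new contacts carry a C3-C9 bond order of 0.21 at the transition state and a C6-C2 bond order of 0.23. In the old framework I read a C9-C2 bond order of 1.61 and an N8-C6 bond order of 1.46. Along the path the bonds change in one stage. Along the path C6-C2 and C3-C9 change together. C3-C9 stands at 21% of its change in bond order at the transition state, and C6-C2 stands at 23% of its change in bond order. The two forming bonds have made 22% of their change in bond order on average. The blind forecast that the transition state would be early holds: the saddle point is early.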